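What does the barrier of the step `C=[C:1](C)[CH3:5].N[NH2:3]>>C=[C:1](C)[NH:3]N.[CH4:5]` come to, and where does it stand among the steps of its class? The class of this step gathers steps that start from two molecules, drawn from a public data set and recomputed alike, in each of which, as here, a carbon-hydrogen bond forms, a carbon-nitrogen bond forms, a carbon-carbon bond breaks and a hydrogen-nitrogen bond breaks. Membership goes by the changing bonds and by which of them share an atom, not by what else the molecules bear; the largest member has 10 non-hydrogen atoms. C5-H3 and C1-N3 have to be made, and N3-H3 and C5-C1 have to be broken. One molecule is isobutene, `C=[C:1](C)[CH3:5]`. C1 is its substituted alkene carbon: it carries a double bond to a methylene end and two methyl groups, and C5 is the carbon of one of these methyl groups, with three hydrogens. The other molecule is hydrazine, `N[NH2:3]`. N3 is one of its two nitrogens: it carries the other nitrogen, H3 and one further hydrogen. All four species are drawn as neutral molecules. At the saddle point C1, C5, H3 and N3, the reacting atoms, form a ring of four atoms. New in `C=[C:1](C)[NH:3]N` is the C1-N3 bond: C1 now bears N3 in place of C5, and N3 now bears C1, the other nitrogen and one hydrogen. New in methane, `[CH4:5]`, is the C5-H3 bond: C5 now bears the former H3 and its three original hydrogens. Both barriers are electronic energies in the gas phase, counted from the separated molecules, on geometries from B3LYP-D3(BJ)/def2-SVP. This step's barrier is 74.9 kcal/mol at B3LYP-D3(BJ)/def2-SVP and 82.1 kcal/mol at ωB97M-V/def2-TZVP: it moves by +7.2 kcal/mol. Among the 90 steps of its class computed alike the median move is +7.3 kcal/mol; between +3.6 kcal/mol and +8.7 kcal/mol lie eight of ten: this step lies inside that span. For a next step of this class computed alike, add the class's median to its barrier at B3LYP-D3(BJ)/def2-SVP and allow 3.7 kcal/mol either way for the barrier at ωB97M-V/def2-TZVP: eight of ten or more of the counted steps lay inside. With nothing added this step's barriers at B3LYP-D3(BJ)/def2-SVP and at ωB97M-V/def2-TZVP lie 7.2 kcal/mol apart; the class's median added gives a sum of 82.2 kcal/mol, 0.1 kcal/mol away: within the allowance. This step belongs to the 90 steps counted.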